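Here is the step as drawn: `CO/[CH:1]=[CH:9]/COC/[CH:3]=[CH:7]/[CH:4]=[CH:8]/C>>CO[C@H:1]1[C@@H:8](C)[CH:4]=[CH:7][C@H:3]2COC[C@@H:9]21`. A methoxy group sits on C1 and a methyl group on C8, and the new bond C8-C1 joins these two carbons. C9 and C3 are tied to each other through a chain of methylene, oxygen and methylene, and the new bond C3-C9 closes that chain. C4 and C7, which lie between C3 and C8, carry no substituent. Two bonds form. In the drawn product, C4-C7 rises to a double bond, while C8-C4, C7-C3 and C1-C9 each drop to a single bond. The product as drawn has a six-membered carbon ring fused to a five-membered ring holding one oxygen.

As drawn, from left to right, this step is an intramolecular Diels-Alder reaction.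

The saddle point and the minima on both sides were optimised at B3LYP-D3(BJ)/def2-SVP, and the ring fusion at that saddle point is trans. Every other level here is a single point on those geometries. How high is the barrier for this step, and how much does the number depend on the level chosen? What happens to the reaction energy from one level to the next?

Energies are given in electronic energy at B3LYP-D3(BJ)/def2-SVP in the gas phase and a barrier is counted from the reactant at its lowest located minimum, unless something else is named. The calculation gives a barrier of 28.8 kcal/mol in electronic energy above the reactant at its lowest located minimum at B3LYP-D3(BJ)/def2-SVP in the gas phase. The step as a whole comes with a -25.5 kcal/mol reaction energy in electronic energy between the reactant and the product, each at its lowest located minimum at B3LYP-D3(BJ)/def2-SVP in the gas phase.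

How much of that barrier hangs on the dispersion term? At B3LYP-D3(BJ)/def2-SVP, in electronic energy, the D3(BJ) dispersion term lowers the barrier, counted from the reactant at its lowest located minimum, by 8.5 kcal/mol. With that term left out, the climb comes out as a barrier of 37.3 kcal/mol in electronic energy above the reactant at its lowest located minimum at B3LYP/def2-SVP//B3LYP-D3(BJ)/def2-SVP in the gas phase. The step as a whole then shows a -18.5 kcal/mol reaction energy in electronic energy between the reactant and the product, each at its lowest located minimum at B3LYP/def2-SVP//B3LYP-D3(BJ)/def2-SVP in the gas phase.

Now keep the functional and change only the basis set. On those same geometries, the step has a barrier of 31.8 kcal/mol in electronic energy above the reactant at its lowest located minimum at B3LYP-D3(BJ)/def2-TZVP//B3LYP-D3(BJ)/def2-SVP in the gas phase. For the whole step there is a -20.0 kcal/mol reaction energy in electronic energy between the reactant and the product, each at its lowest located minimum at B3LYP-D3(BJ)/def2-TZVP//B3LYP-D3(BJ)/def2-SVP in the gas phase. In electronic energy in the gas phase, the change from B3LYP-D3(BJ)/def2-SVP to B3LYP-D3(BJ)/def2-TZVP//B3LYP-D3(BJ)/def2-SVP raises the barrier, counted from the reactant at its lowest located minimum, by 3.0 kcal/mol.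

A different functional comes next, on that same basis set. Here the climb is a barrier of 33.9 kcal/mol in electronic energy above the reactant at its lowest located minimum at M06-2X/def2-TZVP//B3LYP-D3(BJ)/def2-SVP in the gas phase. The step closes with a -26.7 kcal/mol reaction energy in electronic energy between the reactant and the product, each at its lowest located minimum at M06-2X/def2-TZVP//B3LYP-D3(BJ)/def2-SVP in the gas phase. In electronic energy in the gas phase, the change from B3LYP-D3(BJ)/def2-SVP to M06-2X/def2-TZVP//B3LYP-D3(BJ)/def2-SVP raises the barrier, counted from the reactant at its lowest located minimum, by 5.1 kcal/mol.

Two levels remain, both back on the basis set of the geometries. One of them has a barrier of 26.3 kcal/mol in electronic energy above the reactant at its lowest located minimum at PBE0-D3(BJ)/def2-SVP//B3LYP-D3(BJ)/def2-SVP in the gas phase. Its figure for the whole step is a -35.2 kcal/mol reaction energy in electronic energy between the reactant and the product, each at its lowest located minimum at PBE0-D3(BJ)/def2-SVP//B3LYP-D3(BJ)/def2-SVP in the gas phase. In electronic energy in the gas phase, the change from B3LYP-D3(BJ)/def2-SVP to PBE0-D3(BJ)/def2-SVP//B3LYP-D3(BJ)/def2-SVP lowers the barrier, counted from the reactant at its lowest located minimum, by 2.5 kcal/mol.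

The last one has a barrier of 31.7 kcal/mol in electronic energy above the reactant at its lowest located minimum at ωB97X-D/def2-SVP//B3LYP-D3(BJ)/def2-SVP in the gas phase. It closes the step with a -34.2 kcal/mol reaction energy in electronic energy between the reactant and the product, each at its lowest located minimum at ωB97X-D/def2-SVP//B3LYP-D3(BJ)/def2-SVP in the gas phase. In electronic energy in the gas phase, the change from B3LYP-D3(BJ)/def2-SVP to ωB97X-D/def2-SVP//B3LYP-D3(BJ)/def2-SVP raises the barrier, counted from the reactant at its lowest located minimum, by 2.9 kcal/mol.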